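Which bonds have to be made and which broken in `Fc1ccccc1-[n:9]1[n:2][n:7][c:8](C(F)(F)F)[n:3]1>>Fc1ccccc1[N-:9][N+:3]#[C:8]C(F)(F)F.[N:2]#[N:7]`? You break two, C8-N7 and N9-N2, and you make none between atoms that were apart.

As drawn, from left to right, this step is a loss of dinitrogen from a 2-substituted tetrazole to a nitrile imine.

What do you have on the left? You have one molecule, a five-membered ring of four nitrogens and one carbon. Walk round it by label: N9 is bonded to N2, N2 to N7, N7 to C8, C8 to N3, and N3 to N9. What sits on those atoms? N9 carries a phenyl ring, and that ring has a fluorine on the carbon next to the one bonded to N9. C8 carries the trifluoromethyl group. N2, N7 and N3 carry no substituent, and the drawing puts no formal charge on any atom of the ring.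

And on the right? You have two molecules. N2 and N7 make up dinitrogen, and N2-N7 is drawn as a triple bond. The other product is an open chain: the fluorophenyl ring on N9, then N3, then C8, then the trifluoromethyl group. C8-N3 is drawn as a triple bond, and C8 has two neighbours, N3 and the carbon of the trifluoromethyl group. What about formal charges in this chain? N9 bears a negative charge and N3 a positive one, and the two cancel, which makes the chain neutral overall.

The comparison is of electronic energies in the gas phase; reaction energies are differences between the separate, relaxed molecules of the two sides; the two levels differ in how the energy is computed, not in the structures: the geometries are those of B3LYP-D3(BJ)/def2-SVP.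

This step's reaction energy reads 16.7 kcal/mol at M06-2X/def2-TZVP and 20.3 kcal/mol at ωB97M-V/def2-TZVP; that is a shift of +3.6 kcal/mol.

For this class (274 counted steps), the shift has its median at +3.6 kcal/mol; +3.0 kcal/mol to +5.4 kcal/mol holds eight of ten; among those counted, this step lies inside that span.

For a further step of this class, the reaction energy at ωB97M-V/def2-TZVP is estimated as the one at M06-2X/def2-TZVP plus 3.6 kcal/mol, with a margin of 1.8 kcal/mol (how far that span reaches from its median); what the margin covers is the shift's spread among the counted steps, not the error of either level.

Worked on this step, 16.7 kcal/mol plus 3.6 kcal/mol makes 20.3 kcal/mol: the value at ωB97M-V/def2-TZVP, to the tenth.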